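The question: how high is the barrier of the step `N#C[C@:5]12[CH:4]=[CH:6][C@H:3]([CH2:7][CH2:1]1)[C:8](C(F)(F)F)=[C:9]2[N+](=O)[O-]>>N#C[c:5]1[cH:4][cH:6][cH:3][c:8](C(F)(F)F)[c:9]1[N+](=O)[O-].[CH2:7]=[CH2:1]` at each level of theory, and how far do those levels differ?

C5, one bridgehead, bears the cyano group and is bonded to C1. C3, the other bridgehead, bears a hydrogen and is bonded to C7. Next to C5 stands C9 with the nitro group, and next to C3 stands C8 with the trifluoromethyl group. C7 and C1 are the two methylene ends of the saturated bridge. The two bonds C5-C1 and C3-C7 break, and C7-C1 rises to a double bond in the ethene that leaves. The other six ring carbons remain as the ring of the product. The step drawn here, read from left to right, is a retro-Diels-Alder loss of an alkene from a bicyclooctadiene to an arene.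

The saddle point and the minima on both sides were optimised at B3LYP-D3(BJ)/def2-SVP, and every other level is a single point on those geometries. What barrier does the step have at the level of the geometries? What does each other level give? How do the two sides of the reaction stand in energy? For all that follows, the level here is B3LYP-D3(BJ)/def2-SVP in the gas phase and the kind of energy electronic energy, save where another is named; a barrier is measured from the reactant at its lowest located minimum.

The step starts from a barrier of 26.3 kcal/mol at B3LYP-D3(BJ)/def2-SVP in the gas phase, in electronic energy, above the reactant at its lowest located minimum. The first of the single points gives a barrier of 27.4 kcal/mol at B3LYP/6-31G(d)//B3LYP-D3(BJ)/def2-SVP in the gas phase, in electronic energy, above the reactant at its lowest located minimum. The second gives a barrier of 26.1 kcal/mol at B3LYP-D3(BJ)/6-31G(d)//B3LYP-D3(BJ)/def2-SVP in the gas phase, in electronic energy, above the reactant at its lowest located minimum. Another functional then brings a barrier of 31.2 kcal/mol at M06-2X/6-311+G(d,p)//B3LYP-D3(BJ)/def2-SVP in the gas phase, in electronic energy, above the reactant at its lowest located minimum. The final two levels carry one functional name and two basis sets. One of them yields a barrier of 34.9 kcal/mol at ωB97X-D/6-311+G(d,p)//B3LYP-D3(BJ)/def2-SVP in the gas phase, in electronic energy, above the reactant at its lowest located minimum. The other yields a barrier of 34.6 kcal/mol at ωB97X-D/def2-TZVP//B3LYP-D3(BJ)/def2-SVP in the gas phase, in electronic energy, above the reactant at its lowest located minimum.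

Now the two sides of the reaction, taken through the levels in the order used for the barriers. The level of the geometries has a reaction energy of 0.1 kcal/mol at B3LYP-D3(BJ)/def2-SVP in the gas phase, in electronic energy, between the separate, relaxed molecules of the two sides. The first single point gives a reaction energy of -8.1 kcal/mol at B3LYP/6-31G(d)//B3LYP-D3(BJ)/def2-SVP in the gas phase, in electronic energy, between the separate, relaxed molecules of the two sides. The second gives a reaction energy of -0.1 kcal/mol at B3LYP-D3(BJ)/6-31G(d)//B3LYP-D3(BJ)/def2-SVP in the gas phase, in electronic energy, between the separate, relaxed molecules of the two sides. The third brings a reaction energy of 4.2 kcal/mol at M06-2X/6-311+G(d,p)//B3LYP-D3(BJ)/def2-SVP in the gas phase, in electronic energy, between the separate, relaxed molecules of the two sides. The fourth yields a reaction energy of 5.2 kcal/mol at ωB97X-D/6-311+G(d,p)//B3LYP-D3(BJ)/def2-SVP in the gas phase, in electronic energy, between the separate, relaxed molecules of the two sides. The final level has a reaction energy of 2.8 kcal/mol at ωB97X-D/def2-TZVP//B3LYP-D3(BJ)/def2-SVP in the gas phase, in electronic energy, between the separate, relaxed molecules of the two sides.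

How far does each barrier stand from that of the level of the geometries? Taking the levels in turn, set against B3LYP-D3(BJ)/def2-SVP, B3LYP-D3(BJ)/6-31G(d)//B3LYP-D3(BJ)/def2-SVP moves the barrier, counted from the reactant at its lowest located minimum, by 0.2 kcal/mol, which counts as about the same, both in electronic energy in the gas phase. For the next level, set against B3LYP-D3(BJ)/def2-SVP, M06-2X/6-311+G(d,p)//B3LYP-D3(BJ)/def2-SVP raises the barrier, counted from the reactant at its lowest located minimum, by 4.9 kcal/mol, both in electronic energy in the gas phase. The pair with the shared functional name comes next, and for its first member, set against B3LYP-D3(BJ)/def2-SVP, ωB97X-D/6-311+G(d,p)//B3LYP-D3(BJ)/def2-SVP raises the barrier, counted from the reactant at its lowest located minimum, by 8.6 kcal/mol, both in electronic energy in the gas phase. For its second member, set against B3LYP-D3(BJ)/def2-SVP, ωB97X-D/def2-TZVP//B3LYP-D3(BJ)/def2-SVP raises the barrier, counted from the reactant at its lowest located minimum, by 8.3 kcal/mol, both in electronic energy in the gas phase.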